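`C[C:4](=[O:7])[C:3](C(F)(F)F)=[C:9]=[O:5].[CH2:1]=[O:10]`

Two bonds have to be made, O7-C1 and C9-O10, in the reaction `C[C:4](=[O:7])[C:3](C(F)(F)F)=[C:9]=[O:5].[CH2:1]=[O:10]>>C[C:4]1=[C:3](C(F)(F)F)[C:9](=[O:5])[O:10][CH2:1][O:7]1`. Nothing has to be broken outright, but a drawing is only a claim, so I read it atom by atom and take nothing on trust.

In `C[C:4](=[O:7])[C:3](=[C:9]=[O:5])C(F)(F)F`, C4 carries a methyl group and a double bond to O7. C3 carries the trifluoromethyl group and stands between C4 and C9. C9 is double-bonded to C3 and to O5. In `[CH2:1]=[O:10]`, C1 is a methylene end, double-bonded to O10.

O7 has to reach C1, and C9 has to reach O10. The chain O7, C4, C3, C9 is then closed by the pair O10 and C1. The ring of `C[C:4]1=[C:3](C(F)(F)F)[C:9](=[O:5])[O:10][CH2:1][O:7]1` has six atoms. The drawing demands more than the two new bonds: C4-C3 rises to a double bond, O7-C4 drops to a single bond, C3-C9 drops to a single bond, and C1-O10 drops to a single bond. O5 stays attached to C9 in the drawing.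

As drawn, from left to right, this step is a [4+2] cycloaddition of an alpha-oxoketene with a carbonyl compound to a 1,3-dioxin-4-one.

All of that comes from reading the structures. The atoms themselves remain to be checked, and two conventions apply from here on. Unless something else is named, an energy here is an electronic energy at B3LYP-D3(BJ)/def2-SVP in the gas phase, and a barrier is counted from the complex of the two partners. The bond orders are of Wiberg's kind, in the IAO basis.

Start with the two pairs of atoms that must meet, O7 with C1 and C9 with O10. How long are O7-C1 and C9-O10 at a point on the climb? 25% into the stretch of the path in which the bonds change, the electronic energy at B3LYP-D3(BJ)/def2-SVP in the gas phase stands at 6.5 kcal/mol above the complex of the two partners; O7-C1 is 2.21 Å long (bond order 0.15), C9-O10 is 2.19 Å long (0.15).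

Where does the transition state lie? The transition state lies at 31% of the stretch of the path in which the bonds change.

How high is that saddle point? The calculation finds a barrier in electronic energy above the complex of the two partners at B3LYP-D3(BJ)/def2-SVP in the gas phase that comes to 6.7 kcal/mol. Beside it stands a barrier in electronic energy above the complex of the two partners at ωB97M-V/def2-TZVP//B3LYP-D3(BJ)/def2-SVP in the gas phase that comes to 9.9 kcal/mol.

How far have O7-C1 and C9-O10 come at that saddle point? The two forming bonds have made 19% of their change in bond order at the transition state, on average: by that measure (under 40% early, over 60% late) it is early; where it lies on the way, in per cent of the stretch, is another measure. Along the path the bonds change in one stage.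

What do O7-C1 and C9-O10 measure beyond the saddle point? 97% into the stretch of the path in which the bonds change, the electronic energy at B3LYP-D3(BJ)/def2-SVP in the gas phase stands at 23.3 kcal/mol below the complex of the two partners; O7-C1 is 1.44 Å long (bond order 0.89), C9-O10 is 1.40 Å long (0.92). At 97% of that stretch the path is not yet at its end: the energy there lies 6.1 kcal/mol above the minimum at the product end of the path. The step comes with a -29.4 kcal/mol reaction energy in electronic energy between the minima at the two ends of the path at B3LYP-D3(BJ)/def2-SVP in the gas phase.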